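`CCOC(=O)[N-:5]/[N+:7](C)=[N:4]/C.C[CH:1]=[CH2:8]`

Which bonds have to be made and broken here, at N4, N5, C1 and C8? You can read them off the reaction as drawn: `CCOC(=O)[N-:5]/[N+:7](C)=[N:4]/C.C[CH:1]=[CH2:8]>>CCOC(=O)[N:5]1[N:7](C)[N:4](C)[CH2:8][C@@H:1]1C`. As drawn, from left to right, this step is a 1,3-dipolar cycloaddition of an azimine to an alkene. What do you have on the left? The azimine is an open chain of three nitrogens, N5, N7 and N4. N5 carries the ethoxycarbonyl group and the formal negative charge, N7 carries a methyl group and the formal positive charge, and N4 carries the other methyl group. Its partner is propene, where C1 bears a methyl group and one hydrogen, and C8 is the methylene end. What is new on the right? Two bonds form: N4-C8 joins that methyl-bearing end of the chain to the methylene end of the alkene, and N5-C1 joins the nitrogen with the ethoxycarbonyl group to the carbon with the methyl group. And what is gone? N4-N7 drops to a single bond, and C8-C1 drops to a single bond. The one product is a neutral ring of five atoms, and C1 in it is a stereocentre, drawn as one configuration. One set of geometries, optimised at B3LYP-D3(BJ)/def2-SVP, serves both levels; the energies are electronic, in the gas phase; each reaction energy is taken between the separate, relaxed molecules of the two sides. The reaction energy of this step is -48.2 kcal/mol at B3LYP-D3(BJ)/def2-SVP, -50.2 kcal/mol at ωB97M-V/def2-TZVP: a shift of -2.0 kcal/mol. Among the 232 steps counted for this class, the shift has a median of -1.5 kcal/mol, eight of ten from -2.9 kcal/mol to -0.2 kcal/mol; this step, one of those counted, lies inside that span. As to a further step of the class, take 1.5 kcal/mol off the value at B3LYP-D3(BJ)/def2-SVP, and the result estimates its reaction energy at ωB97M-V/def2-TZVP, give or take 1.4 kcal/mol (how far the span above reaches from its median); it is the shift's spread that the margin measures: how near either level comes to the true value is another matter. This step by the rule: -48.2 kcal/mol less 1.5 kcal/mol comes to -49.7 kcal/mol; the calculation at ωB97M-V/def2-TZVP has -50.2 kcal/mol; 0.5 kcal/mol apart, inside the margin.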